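`N/[C:8]([N+:3]#[C:2][O-])=[CH:6]\O`

Let us draw the ring on the board: four atoms, C2, N3, C8 and C6, and every bond that changes in the drawing lies on its edge, except the one from C2 to its oxygen. The reactant is `N/[C:8]([N+:3]#[C:2][O-])=[CH:6]\O`. In it C8 carries an amino group and is joined to N3, N3 is drawn with a triple bond to C2, and C2 ends in an oxygen with a negative formal charge, while N3 has the positive one. On the other side C8 is double-bonded to C6, and C6 bears a hydroxyl group and one hydrogen. So three edges of the ring are already there, and the fourth edge is open.

The product is `N[C:8]1=[N:3][C:2](=O)[CH:6]1O`. Here the chain has become a four-membered ring and the formal charges are gone. We go round it bond by bond. C6-C2 forms, and it is the only new bond. C8-C6 drops to a single bond. C8-N3 rises to a double bond. The bond N3-C2, drawn triple at the start, is drawn single in the ring, and the oxygen on C2 ends up as a carbonyl oxygen. The amino group on C8 and the hydroxyl group on C6 stay where they are.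

What do we want to know? How high is the climb? Where on the path does the transition state lie? How long is the closing bond there, and what is its bond order? And how does that same bond look further along, toward the product end?

Two conventions go on the board before any value. For the bonds, by bond order is meant the Wiberg bond order in the IAO basis. For the energies, what follows is electronic energy at B3LYP-D3(BJ)/def2-SVP in the gas phase wherever nothing else is named, with each barrier counted from the minimum at the reactant end of the path.

Now we walk the path from the reactant end, with our eyes on the gap between C6 and C2. As for its shape, the path has a single stage. We stop at the top of the profile and look at the closing edge: 27% into the stretch of the path in which the bonds change, the electronic energy at B3LYP-D3(BJ)/def2-SVP in the gas phase stands at 26.9 kcal/mol above the minimum at the reactant end of the path; C6-C2 is 2.11 Å long (bond order 0.38). For the location of the saddle point, the transition state lies at 27% of the stretch of the path in which the bonds change. For the height of the climb the calculation gives a barrier of 26.9 kcal/mol in electronic energy above the minimum at the reactant end of the path at B3LYP-D3(BJ)/def2-SVP in the gas phase. With the second functional on the same geometry, the calculation gives a barrier of 24.6 kcal/mol in electronic energy above the minimum at the reactant end of the path at ωB97M-V/def2-TZVP//B3LYP-D3(BJ)/def2-SVP in the gas phase.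

Beyond the top, the thing to watch is still the fourth edge of the ring. What are the distance from C6 to C2, the bond order and the energy on the product side of the profile? There the calculation gives this state of the ring: 75% into the stretch of the path in which the bonds change, the electronic energy at B3LYP-D3(BJ)/def2-SVP in the gas phase stands at 16.4 kcal/mol above the minimum at the reactant end of the path; C6-C2 is 1.72 Å long (bond order 0.77).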